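`c1cc(-c2ccoc2)[n:5][c:1]([N:7]=[N+:3]=[N-:8])c1>>c1cc(-c2ccoc2)[n:5]2[n:8][n:3][n:7][c:1]2c1`

`COc1ccc(-c2ccc[c:1]([N:7]=[N+:3]=[N-:8])[n:5]2)cc1>>COc1ccc(-c2ccc[c:1]3[n:7][n:3][n:8][n:5]23)cc1`

The two reactions shown share their class: either one, taken from left to right as drawn, is an azide-tetrazole ring closure.

The single change between the two reactions is the group on the pyridine ring: the 3-furyl member carries a 3-furyl group, a furan ring, and the 4-methoxyphenyl member carries in its place a 4-methoxyphenyl group, a benzene ring with a methoxy group opposite the point of attachment. On the left-hand side of each reaction stands a pyridine ring with an azide chain on C1, a ring carbon bonded to the ring nitrogen N5. The chain runs N7, N3, N8, with N7 bonded to C1, a formal positive charge on N3 and a formal negative charge on the terminal N8. On the right-hand side of each reaction stands a fused bicycle whose drawing carries no formal charges. The new bond is N5-N8, which joins the end of the chain to the ring nitrogen. It closes a five-membered tetrazole ring of C1, N7, N3, N8 and N5, and this ring shares C1 and N5 with the six-membered ring. No bond between two atoms is gone. On both sides of each reaction, the varied group stands on the other ring carbon bonded to N5. That places the group next to N5, an atom whose bonds change.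

At neither level is a structure relaxed again: reactants and products stand as optimised at B3LYP-D3(BJ)/def2-SVP; one definition serves both members: right-hand side less left-hand side, taken between the reactant and the product, each at its lowest located minimum; the reaction energies compared are electronic ones, for the gas phase; reaction energies are ranked with their signs, the more negative being the lower, and not ranked at 1.0 kcal/mol or less apart.

The 3-furyl member has a reaction energy of 0.0 kcal/mol at B3LYP-D3(BJ)/def2-SVP, the 4-methoxyphenyl member one of 2.4 kcal/mol; the 3-furyl member's reaction energy is the lower of the two, by 2.4 kcal/mol.

At B3LYP-D3(BJ)/def2-TZVP the 3-furyl member shows a reaction energy of 0.3 kcal/mol, the 4-methoxyphenyl member one of 2.1 kcal/mol: a difference of 1.8 kcal/mol, and the 3-furyl member lies lower.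

The difference, the 4-methoxyphenyl member's reaction energy less the 3-furyl member's, is itself a reaction energy: that of a formal exchange, the 4-methoxyphenyl member's reaction run forwards and the 3-furyl member's run backwards.

The step from B3LYP-D3(BJ)/def2-SVP to B3LYP-D3(BJ)/def2-TZVP changes the reaction energy of the 3-furyl member by +0.3 kcal/mol and that of the 4-methoxyphenyl member by -0.3 kcal/mol: the difference goes from +2.4 kcal/mol to +1.8 kcal/mol, a change of 0.6 kcal/mol.

In this class, where 447 pairs of 391 reactions are counted, one reaction energy shifts by 0.1 kcal/mol and a pair's difference by 0.1 kcal/mol (median sizes); in eight pairs out of ten the difference changes by 0.3 kcal/mol at most; a lower member can be named at B3LYP-D3(BJ)/def2-SVP in 162 pairs: at B3LYP-D3(BJ)/def2-TZVP the same member is lower in 153, the other in none, and the call is too close in 9; this pair was itself counted for the class.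

Looking ahead to the next pair of this class, take the difference as it stands at B3LYP-D3(BJ)/def2-SVP and use that value at B3LYP-D3(BJ)/def2-TZVP: eight pairs out of ten stay within 0.3 kcal/mol; in 153 of the 162 ranked pairs the lower member stays the same; in this class one reaction energy alone shifts no more than a difference changes: 0.1 kcal/mol against 0.1 kcal/mol in the median; the 0.3 kcal/mol reflects how the differences scatter, not how accurate either level is.

Held against that rule, this pair's difference changes by 0.6 kcal/mol, outside the rule's 0.3 kcal/mol; and the 3-furyl member keeps the lower reaction energy from B3LYP-D3(BJ)/def2-SVP to B3LYP-D3(BJ)/def2-TZVP.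

How often such an estimate holds was counted on some computed cases of the class; for further cases it may hold less often.

On the same geometries the more reliable ωB97M-V/def2-TZVP gives reaction energies of -4.7 kcal/mol for the 3-furyl member and -3.4 kcal/mol for the 4-methoxyphenyl member. In electronic energy each step is therefore downhill, not uphill.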